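`CO[c:3]1[cH:4][cH:6]c(=O)o[cH:5]1.CO[C:1]#[CH:8]>>CO[C:3]1=[CH:4][C@H:6]2C(=O)O[C@@H:5]1[C:1](OC)=[CH:8]2`

`O=c1o[cH:5][c:3](C(F)(F)F)[cH:4][cH:6]1.CO[C:1]#[CH:8]>>CO[C:1]1=[CH:8][C@H:6]2C(=O)O[C@@H:5]1[C:3](C(F)(F)F)=[CH:4]2`

The pair shown is made of two reactions of a single class: each time, from left to right as drawn, a Diels-Alder reaction of a 2-pyrone with an alkyne.

Both the methoxy member and the trifluoromethyl member start from the same alkyne, which has a methoxy group on C1 and a hydrogen on C8. The second molecule on the left-hand side is in each case a pyrone: a six-membered ring of five carbons and one oxygen, with a carbonyl group in the ring next to that oxygen. The right-hand side of each member is a single molecule, a ring of six carbons spanned by a two-atom ester bridge. Two bonds form, the same two in both members: C6-C8 joins the ring carbon beside the carbonyl carbon to the hydrogen-bearing end of the alkyne, and C5-C1 joins the ring carbon beside the ring oxygen to the alkyne carbon with the methoxy group. No pair of atoms loses its bond altogether. C8-C1 is triple on the left-hand side and double on the right-hand side. C6-C4 and C3-C5 each drop to a single bond, and C4-C3 rises to a double bond. The changed group stands on C3: a methoxy group in the methoxy member, a trifluoromethyl group in the trifluoromethyl member. On the left-hand side that puts it next to C5, one of the two pyrone carbons that gain a new bond, while C3 itself gains none. On the right-hand side the group is on C3 again, now a double-bonded carbon beside C5, with C4 between it and C6.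

Lower means more negative or less positive, and a lower member is named only where the two differ by more than 1.0 kcal/mol; the same structures, those optimised at B3LYP-D3(BJ)/def2-SVP, are used at both levels; a reaction energy is, for both members, the difference between the separate, relaxed molecules of the two sides, left-hand side subtracted from right-hand side; gas phase and electronic energy are common to the four reaction energies.

For the reaction energy at B3LYP-D3(BJ)/def2-SVP the calculation returns -52.0 kcal/mol for the methoxy member and -48.4 kcal/mol for the trifluoromethyl member, so that the methoxy member lies 3.6 kcal/mol lower.

At B3LYP-D3(BJ)/def2-TZVP the reaction energy of the methoxy member is -45.5 kcal/mol and that of the trifluoromethyl member -41.7 kcal/mol; the methoxy member's reaction energy is the lower of the two, by 3.8 kcal/mol.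

Run the trifluoromethyl member's reaction forwards and the methoxy member's backwards, on paper: the energy of that exchange is the trifluoromethyl member's reaction energy less the methoxy member's.

As the level changes, the methoxy member's reaction energy shifts by +6.5 kcal/mol, the trifluoromethyl member's by +6.7 kcal/mol; the difference was +3.6 kcal/mol and becomes +3.8 kcal/mol: a change of 0.2 kcal/mol.

From 320 reactions of this class 550 pairs were formed and counted: one reaction energy shifts by 7.0 kcal/mol and a pair's difference by 0.6 kcal/mol (median sizes); in eight pairs out of ten the difference changes by 1.0 kcal/mol at most; a lower member is named at B3LYP-D3(BJ)/def2-SVP in 430 pairs; at B3LYP-D3(BJ)/def2-TZVP that member stays lower in 391, gives way in none, and the call is too close in 39; this pair was itself counted for the class.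

On a further pair from this class, take the difference as it stands at B3LYP-D3(BJ)/def2-SVP and use that value at B3LYP-D3(BJ)/def2-TZVP: eight pairs out of ten stay within 1.0 kcal/mol; of the 430 ranked pairs the ranking survives in 391; a difference changes by 0.6 kcal/mol in the median, a reaction energy on its own shifts by 7.0 kcal/mol: at least twice as much; what is measured is the change of level, not the error of either level.

In this pair the difference changes by 0.2 kcal/mol, within the rule's 1.0 kcal/mol; and the methoxy member keeps the lower reaction energy from B3LYP-D3(BJ)/def2-SVP to B3LYP-D3(BJ)/def2-TZVP.

How often such an estimate holds was counted on some computed cases of the class; for further cases it may hold less often.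

The reaction energies are better taken from ωB97M-V/def2-TZVP, which on the same geometries gives -55.2 kcal/mol for the methoxy member and -50.7 kcal/mol for the trifluoromethyl member.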